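`C/[CH:5]=[CH:8]/[CH:2]=[CH2:1].O=C1OC(=O)[CH:9]=[CH:3]1`

What happens to the barrier when the methyl group on C5 of the diene is replaced by an acetoxy group?

Let us start with what is drawn. The two dienes are `[CH2:1]=[CH:2]/[CH:8]=[CH:5]/C` and `[CH2:1]=[CH:2]/[CH:8]=[CH:5]/OC(C)=O`, and each meets the same anhydride, `O=C1[CH:3]=[CH:9]C(=O)O1`. Two bonds form, C1-C3 and C5-C9, and both members take the endo path, with the reacting atoms in a ring of six atoms. Now look at where the change stands. It stands directly on C5, one of the atoms that takes on a new bond. In the methyl member C5 carries a carbon, and in the acetoxy member it carries an oxygen, which in turn carries the acetyl part. At the other end of the diene, C1 is a bare methylene end. C3 and C9 are the two alkene carbons of the anhydride, and they are the same in both members.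

What would one guess from these structures alone? The forecaster reasoned that a methyl group on C5 would be a mild donor. It reasoned that the oxygen lone pair of the acetoxy group would feed the diene more strongly, even with the acetyl part draining some of that density. The forecaster expected the acetoxy member to have the lower barrier, and it also guessed the size of the gap.

The level is ωB97M-V/def2-TZVP//B3LYP-D3(BJ)/def2-SVP in the gas phase and the energies are given in electronic energy, unless something else is named; a barrier is counted from the separated molecules. On the direction of the effect, the blind forecast that the acetoxy member would have the lower barrier holds: the barrier in electronic energy above the separated molecules at ωB97M-V/def2-TZVP//B3LYP-D3(BJ)/def2-SVP in the gas phase for the acetoxy member, 8.8 kcal/mol, is lower than that for the methyl member, 11.1 kcal/mol. The blind forecast of 1.5 kcal/mol for the gap by which the acetoxy member would lie below the other, both barriers taken in electronic energy above the separated molecules at ωB97M-V/def2-TZVP//B3LYP-D3(BJ)/def2-SVP in the gas phase, came out 0.8 kcal/mol too small, which counts as a hit. Going from the methyl group to the acetoxy group, the barrier in electronic energy above the separated molecules at ωB97M-V/def2-TZVP//B3LYP-D3(BJ)/def2-SVP in the gas phase of the acetoxy member lies 2.3 kcal/mol below that of the methyl member. A second pair of barriers stands beside these: the barrier in electronic energy above the separated molecules at B3LYP-D3(BJ)/def2-SVP in the gas phase for the acetoxy member, 0.9 kcal/mol, is lower than that for the methyl member, 4.1 kcal/mol.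

Now take the two transition states, one bond at a time. The group stands on C5, and the bond to ask about next is C5-C9. The bond orders are of Wiberg's kind, in the IAO basis, at B3LYP-D3(BJ)/def2-SVP. At this substituted end, C5-C9 at the transition state of the methyl member, 2.33 Å, is shorter than that bond at the transition state of the acetoxy member, 2.41 Å. In bond order, the share of its change in bond order that C5-C9 has made at the transition state of the methyl member, 29%, and that at the transition state of the acetoxy member, 25%, are about the same.

Then cross to the methylene end, where C1 meets C3. There, C1-C3 at the transition state of the methyl member, 2.18 Å, is longer than that bond at the transition state of the acetoxy member, 2.11 Å. The bond order adds its own figure: the share of its change in bond order that C1-C3 has made at the transition state of the methyl member, 36%, is smaller than that at the transition state of the acetoxy member, 42%.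

You can also set the two distances side by side within each member. C1-C3 at the transition state of the methyl member, 2.18 Å, is shorter than C5-C9, 2.33 Å, and C5-C9 at the transition state of the acetoxy member, 2.41 Å, is longer than C1-C3, 2.11 Å. The transition state is early in both members.

The products close the account: the reaction energy in electronic energy between the separate, relaxed molecules of the two sides at ωB97M-V/def2-TZVP//B3LYP-D3(BJ)/def2-SVP in the gas phase for the methyl member, -45.3 kcal/mol, is higher than that for the acetoxy member, -47.3 kcal/mol.

Which distance at the transition state goes with the barrier in this pair?

In this pair the lower barrier in electronic energy above the separated molecules at ωB97M-V/def2-TZVP//B3LYP-D3(BJ)/def2-SVP in the gas phase goes with the shorter C1-C3 distance at the transition state.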